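In `CC(C)C(C(C)C)[S@H+:5][SiH2-:3]>>CC(C)C(C(C)C)[S:5][SiH3:3]`, the reacting atoms are S5, Si3 and H5; a carbon bearing two isopropyl groups and one hydrogen sits on S5, and two further hydrogens sit on Si3. The step drawn here, read from left to right, is a shift of a hydrogen from sulfur to silicon in the Lewis adduct of a silylene with a single thiol molecule, the second half of the insertion into the S-H bond, computed in the gas phase. In the reactant `CC(C)C([SH+:5][SiH2-:3])C(C)C`, S5 has three partners, that carbon, Si3 and H5, and carries a formal positive charge, while Si3 carries a formal negative charge. H5 passes from S5 to Si3: the S5-H5 bond breaks and the Si3-H5 bond forms. The product `CC(C)C([S:5][SiH3:3])C(C)C` is neutral: S5 has two partners, the same carbon and Si3, and Si3 has four, S5 and three hydrogens, the former H5 among them. The structures are the gas-phase ones throughout, and a solvent model is laid on them in single-point calculations; barriers are told in electronic energy, at B3LYP-D3(BJ)/def2-SVP; each barrier stands above the reactant at its lowest located minimum. This step has a barrier of 15.0 kcal/mol in the gas phase and one of 19.8 kcal/mol in a conductor-like polarizable continuum model of acetonitrile; that makes a shift of +4.8 kcal/mol. Among the steps counted for the class, 141 in all, the median shift of the barrier is +3.7 kcal/mol; eight of ten lie between +2.8 kcal/mol and +4.6 kcal/mol; this step is one of the counted; it lies above that span. Where a further step of this class comes in, to get the barrier in the conductor-like model of acetonitrile, add 3.7 kcal/mol to the one in the gas phase; the margin on that is 0.9 kcal/mol, the span's greatest distance from the median; that margin is on the change of medium alone. Taking this step as the case, 15.0 kcal/mol plus 3.7 kcal/mol is 18.7 kcal/mol; in the conductor-like model of acetonitrile the calculation finds 19.8 kcal/mol, and that leaves 1.1 kcal/mol, outside the margin; had nothing been added, 4.8 kcal/mol would lie between the two.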